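The bonds to make and break, read off `O=[C:8]([CH:5]=[N+:7]=[N-:4])[CH2:6]CC1CCC1>>[N:4]#[N:7].O=[C:8]=[CH:5][CH2:6]CC1CCC1`, are these: C6-C5 forms, C6-C8 breaks and C5-N7 breaks. As drawn, from left to right, this step is a Wolff rearrangement. The left side is a single molecule, a diazo ketone. C8 is its carbonyl carbon, and it has three partners: the oxygen, C5 and C6. C5 carries one hydrogen and the diazo unit, in which N7 bears the formal plus charge and N4 the formal minus charge. C6 is a methylene carbon; it carries a further methylene group, and that group stands on a cyclobutane ring. The right side has two molecules. One is dinitrogen, made of N4 and N7, with no formal charge on either atom, and N7-N4 is drawn there as a triple bond. The other is a ketene, in which C8 has two partners, the oxygen and C5, with a double bond to each. C6 passes from C8 to C5, and C5 in the ketene holds its hydrogen, C6 and C8. The two levels differ in how the energy is computed, not in the structures: the geometries are those of B3LYP-D3(BJ)/def2-SVP; the comparison is of electronic energies in the gas phase; a reaction energy is the difference between the separate, relaxed molecules of the two sides. The reaction energy of this step is -31.0 kcal/mol at M06-2X/def2-TZVP, -32.3 kcal/mol at ωB97M-V/def2-TZVP, a shift of -1.3 kcal/mol. For this class (110 counted steps), the shift has its median at -1.4 kcal/mol; -1.6 kcal/mol to -1.2 kcal/mol holds eight of ten; this step, one of those counted, lies inside that span. As to a further step of the class, the class's rule gives that step's reaction energy at ωB97M-V/def2-TZVP as the one at M06-2X/def2-TZVP less 1.4 kcal/mol; 0.2 kcal/mol is the margin, that span's farthest reach from its median; such a margin covers the move from one level to the other and says nothing of the error left at the second. On this step: -31.0 kcal/mol less 1.4 kcal/mol gives -32.4 kcal/mol, against -32.3 kcal/mol at ωB97M-V/def2-TZVP; the difference, 0.1 kcal/mol, is inside the margin.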